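What can a drawing alone settle, and what has to wait for a calculation? The forecaster judged from the structures alone and had no number of the calculation. The reaction as drawn is `CC[N:9]=[N+:1]=[N-:8].C[C:3](C)=[CH:5][N+](=O)[O-]>>CC[N:9]1[N:1]=[N:8][C@H:5]([N+](=O)[O-])[C:3]1(C)C`. As drawn, from left to right, this step is a 1,3-dipolar cycloaddition of an azide to an alkene. Here partner A is `CC[N:9]=[N+:1]=[N-:8]`, which bears N1, N8 and N9, and partner B is `C[C:3](C)=[CH:5][N+](=O)[O-]`, which bears C3 and C5.

The drawing settles the connections. N9 carries the ethyl group, N1 is the central nitrogen of the azide, and N8 is its terminal atom. C3 carries two methyl groups, and C5 carries the nitro group and one hydrogen. The new bonds N9-C3 and N8-C5 form, so a five-membered ring closes, and the C3-C5 and N1-N9 double bonds drop to single bonds. The drawing gives no energy and no length.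

From these structures one would expect the nitro group on C5 to pull electron density out of the alkene. The forecaster assumed that the azide would then supply electrons from N8, which is probably mistaken, since the nucleophilic end of an azide is the substituted nitrogen, here N9. The forecaster reasoned that C3 should be the carbon wanting that density most. From its premise about N8, it wrongly judged the drawn pairing of N8 with C5 to be electronically mismatched, though this orientation, with N9 meeting C3, is the matched one. N9 and its ethyl group would also have to approach C3 and its two methyl groups. The forecaster expected both the supposed mismatch and this crowding to push the barrier up, along with the lost conjugation between the alkene and the nitro group. It expected N8-C5 to form the more readily and to be the shorter of the two forming bonds at the transition state. N9-C3 should stay the longer one. The forecaster concluded that the transition state should stand roughly midway along the path, neither early nor late.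

The first thing to establish is what kind of path this is. In the calculation, the path has a single stage, and its transition state has a single imaginary frequency of 398i cm-1.

What, then, does that structure look like at the atoms that matter? The optimised geometry has N9-C3 at 2.07 Å at the transition state. The forecast of 2.42 Å for N9-C3 is 0.35 Å longer than the calculated value. The other new contact comes out with N8-C5 at 2.17 Å. The forecast of 2.12 Å for N8-C5 is 0.05 Å shorter than the calculated value and counts as a hit. But the guess that N8-C5 would be the shorter of the two forming bonds does not hold. For scale, the path ends with N9-C3 at 1.48 Å at the product end of the path and N8-C5 at 1.46 Å. And what moves in the motion across the saddle? N9-C3 makes up 44% of the stretching of the two forming bonds in the imaginary mode, and N8-C5 makes up 56% of the stretching of the two forming bonds in the imaginary mode.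

Energy is the next thing to ask about. What follows is electronic energy at ωB97M-V/def2-TZVP on geometries from B3LYP-D3(BJ)/def2-SVP in the gas phase wherever nothing else is named, with each barrier counted from the separated molecules. Between the two ends of the step stands a -29.2 kcal/mol reaction energy in electronic energy between the separate, relaxed molecules of the two sides at ωB97M-V/def2-TZVP//B3LYP-D3(BJ)/def2-SVP in the gas phase. How high is the pass between them? One figure is a barrier of 12.5 kcal/mol in electronic energy above the separated molecules at B3LYP-D3(BJ)/def2-SVP in the gas phase. The figure to judge by is a barrier of 17.8 kcal/mol in electronic energy above the separated molecules at ωB97M-V/def2-TZVP//B3LYP-D3(BJ)/def2-SVP in the gas phase. The blind forecast of 22.0 kcal/mol for the barrier in electronic energy above the separated molecules at ωB97M-V/def2-TZVP//B3LYP-D3(BJ)/def2-SVP in the gas phase lies 4.2 kcal/mol over the calculated value.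

What does reaching that geometry cost each partner? The electronic distortion energy of partner B at B3LYP-D3(BJ)/def2-SVP in the gas phase, 12.7 kcal/mol, is smaller than that of partner A, 21.0 kcal/mol. Set against that cost is an electronic interaction energy of -21.3 kcal/mol between the two distorted partners at the transition state at B3LYP-D3(BJ)/def2-SVP in the gas phase. Which pair of frontier orbitals faces the narrower gap? The gap from the HOMO of partner B to the LUMO of partner A at B3LYP-D3(BJ)/def2-SVP, 7.0 eV, is larger than the gap from the HOMO of partner A to the LUMO of partner B at B3LYP-D3(BJ)/def2-SVP, 4.7 eV.

Has any charge actually moved, and how far have the bonds come? By bond order is meant the Wiberg bond order in the IAO basis, by charge the IAO charge, at B3LYP-D3(BJ)/def2-SVP. Partner A has given up 0.04 e of charge at the transition state, and partner B has taken up 0.04 e of charge at the transition state. For the new bonds, the bond order of N9-C3 at the transition state, 0.37, and that of N8-C5, 0.34, are about the same. On the bonds of the two starting molecules, the saddle carries a C3-C5 bond order of 1.40 at the transition state and an N1-N8 bond order of 2.11. Measured against the ring, N9-C3 has covered 40% of the way to its product bond order, and N8-C5 has covered 33% of the way to its product bond order. The two forming bonds have made 36% of their change in bond order on average. On the place of the saddle along the path, the blind forecast that the transition state would be central does not hold: the transition state is early.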